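`C[n:3]1[n:7][c:4](-c2ccc(Br)cc2)[o:8][c:5]1=O`

The drawing of the step puts a methyl group on N3, a bromophenyl group on C4 and an exocyclic oxygen on C5: `C[n:3]1[n:7][c:4](-c2ccc(Br)cc2)[o:8][c:5]1=O>>C[N-:3][N+:7]#[C:4]c1ccc(Br)cc1.O=[C:5]=[O:8]`. The step drawn here, read from left to right, is a loss of carbon dioxide from a 1,3,4-oxadiazol-2(3H)-one to a nitrile imine. The reactant is a neutral five-membered ring, and its bromine stands para to the ring's attachment at C4. Around the ring the atoms run N3, N7, C4, O8, C5 and close again at N3. N3 stands between N7 and C5 and carries the methyl group. C4 stands between N7 and the ring oxygen O8 and carries the bromophenyl group. C5 is the carbonyl carbon: it is bonded to N3, to O8 and to the exocyclic oxygen. The bonds that attach the methyl and bromophenyl groups stay intact through the step. Two ring bonds break, C4-O8 and N3-C5, and the ring opens into two fragments. One fragment holds C5, O8 and the exocyclic oxygen: this is carbon dioxide, in which C5-O8 rises to a double bond and C5 bears two double-bonded oxygens. The other fragment is an open chain of N3, N7 and C4, where C4-N7 is drawn as a triple bond. N3 now bears a formal negative charge beside its methyl group, N7 a formal positive charge, and C4 the bromophenyl group as its single substituent. The two charges stand on adjacent atoms, and the chain as a whole is neutral. Gas phase, electronic energies, barriers from the reactant at its lowest located minimum; the geometries come from B3LYP-D3(BJ)/def2-SVP. At B3LYP-D3(BJ)/def2-SVP this step's barrier is 55.1 kcal/mol, at B3LYP-D3(BJ)/def2-TZVP 52.2 kcal/mol: a move by -2.9 kcal/mol. Among the 54 steps of its class computed alike the median move is -2.6 kcal/mol; between -3.3 kcal/mol and -2.5 kcal/mol lie eight of ten: this step lies inside that span. What to allow for on a next step of this class computed alike: 0.7 kcal/mol around the barrier at B3LYP-D3(BJ)/def2-SVP with the class's median added, as in eight of ten or more of these steps. On this step itself 55.1 kcal/mol with the median added gives 52.5 kcal/mol, 0.3 kcal/mol from the 52.2 kcal/mol at B3LYP-D3(BJ)/def2-TZVP: within that allowance; taken as it is, the barrier at B3LYP-D3(BJ)/def2-SVP misses that at B3LYP-D3(BJ)/def2-TZVP by 2.9 kcal/mol; this step is one of the 54 steps counted. B3LYP-D3(BJ)/def2-TZVP puts this step's barrier too low: on the same geometries ωB97M-V/def2-TZVP gives 61.4 kcal/mol.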